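`c1ccc(C/[CH:1]=[CH:2]/[CH2:5][B:6]2OCCO2)cc1`

What sits around the reacting atoms? C1 carries a benzyl group and a double bond to C2, and C2 is bonded to C5, a methylene carbon that bears the boron B6. The boryl group is a five-membered ring of boron, two oxygens and two carbons. The step as drawn is `c1ccc(C/[CH:1]=[CH:2]/[CH2:5][B:6]2OCCO2)cc1>>c1ccc(C[C@@H:1]([CH:2]=[CH2:5])[B:6]2OCCO2)cc1`.

The step drawn here, read from left to right, is a 1,3-borotropic shift of an allylboron compound.

Which bonds change? B6-C1 forms and B6-C5 breaks, while C5-C2 rises to a double bond and C2-C1 drops to a single bond.

What should the structures alone lead one to expect? The forecaster pictured the empty p orbital on boron accepting electron density from the alkene. It reasoned that the barrier would depend on how Lewis acidic the boron would be. It reasoned that the lone pairs of the two ring oxygens would blunt that acidity. The forecaster expected the benzyl group on C1 to raise the barrier slightly. The forecaster reasoned that trading the internal alkene for a terminal vinyl group would cost energy. It expected the move of boron from a primary to a secondary carbon to make up for part of that cost, a mistaken premise, since boron normally prefers the less substituted carbon. The forecaster concluded that the product would lie above the reactant.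

How high is the saddle point? What follows is electronic energy at ωB97M-V/def2-TZVP on geometries from B3LYP-D3(BJ)/def2-SVP in the gas phase wherever nothing else is named, with each barrier counted from the reactant at its lowest located minimum. The calculation finds a barrier in electronic energy above the reactant at its lowest located minimum at ωB97M-V/def2-TZVP//B3LYP-D3(BJ)/def2-SVP in the gas phase that comes to 38.9 kcal/mol. The blind forecast of 33.0 kcal/mol for the barrier in electronic energy above the reactant at its lowest located minimum at ωB97M-V/def2-TZVP//B3LYP-D3(BJ)/def2-SVP in the gas phase was 5.9 kcal/mol too low.

What happens when the bare electronic energy gives way to other kinds of energy? Zero-point energy is the energy of vibration that every molecule keeps even in its lowest state. Including it brings a barrier in electronic energy with zero-point energy above the reactant at its lowest located minimum at ωB97M-V/def2-TZVP//B3LYP-D3(BJ)/def2-SVP in the gas phase that comes to 37.8 kcal/mol. Next comes a barrier in enthalpy above the reactant at its lowest located minimum at ωB97M-V/def2-TZVP//B3LYP-D3(BJ)/def2-SVP in the gas phase that comes to 37.3 kcal/mol. The step to free energy brings a barrier in free energy (harmonic, 1 atm) above the reactant at its lowest located minimum at ωB97M-V/def2-TZVP//B3LYP-D3(BJ)/def2-SVP in the gas phase that comes to 40.1 kcal/mol. The treatment of the low modes brings a barrier in free energy (low modes after Grimme, 1 atm) above the reactant at its lowest located minimum at ωB97M-V/def2-TZVP//B3LYP-D3(BJ)/def2-SVP in the gas phase that comes to 39.0 kcal/mol. The other standard state appears in a barrier in free energy (harmonic, 1 M) above the reactant at its lowest located minimum at ωB97M-V/def2-TZVP//B3LYP-D3(BJ)/def2-SVP in the gas phase that comes to 40.1 kcal/mol and in a barrier in free energy (low modes after Grimme, 1 M) above the reactant at its lowest located minimum at ωB97M-V/def2-TZVP//B3LYP-D3(BJ)/def2-SVP in the gas phase that comes to 39.0 kcal/mol.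

What does the choice of method do on the same geometries? On the geometries optimised at B3LYP-D3(BJ)/def2-SVP, the saddle point's and those of the minima on both sides, the barrier in electronic energy above the reactant at its lowest located minimum in the gas phase comes to 40.5 kcal/mol at B3LYP-D3(BJ)/def2-SVP, 44.1 kcal/mol at B3LYP/6-31G(d), 42.8 kcal/mol at B3LYP-D3(BJ)/def2-TZVP and 38.9 kcal/mol at ωB97M-V/def2-TZVP. How far does each change of level move the barrier? In electronic energy in the gas phase, the change from B3LYP-D3(BJ)/def2-SVP to B3LYP-D3(BJ)/def2-TZVP//B3LYP-D3(BJ)/def2-SVP raises the barrier, counted from the reactant at its lowest located minimum, by 2.2 kcal/mol. Likewise, in electronic energy in the gas phase, the change from B3LYP-D3(BJ)/def2-SVP to B3LYP/6-31G(d)//B3LYP-D3(BJ)/def2-SVP raises the barrier, counted from the reactant at its lowest located minimum, by 3.6 kcal/mol.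

What do the solvent models do? Going from the gas phase to a conductor-like polarizable continuum model of acetonitrile at B3LYP-D3(BJ)/def2-SVP, in electronic energy, moves the barrier, counted from the reactant at its lowest located minimum, by 0.2 kcal/mol, which counts as about the same, and going from the gas phase to the SMD (solvation model based on density) continuum model of acetonitrile at B3LYP-D3(BJ)/def2-SVP, in electronic energy, moves the barrier, counted from the reactant at its lowest located minimum, by 0.5 kcal/mol, which counts as about the same. Then, going from the gas phase to a conductor-like polarizable continuum model of toluene at B3LYP-D3(BJ)/def2-SVP, in electronic energy, moves the barrier, counted from the reactant at its lowest located minimum, by 0.1 kcal/mol, which counts as about the same, and going from the gas phase to the SMD (solvation model based on density) continuum model of toluene at B3LYP-D3(BJ)/def2-SVP, in electronic energy, moves the barrier, counted from the reactant at its lowest located minimum, by 0.5 kcal/mol, which counts as about the same.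

Where does the step lead? The path ends with a reaction energy in electronic energy between the minima at the two ends of the path at ωB97M-V/def2-TZVP//B3LYP-D3(BJ)/def2-SVP in the gas phase that comes to 0.8 kcal/mol. The geometry's own level shows a reaction energy in electronic energy between the minima at the two ends of the path at B3LYP-D3(BJ)/def2-SVP in the gas phase that comes to 1.6 kcal/mol. The two sides show a reaction energy in electronic energy between the separate, relaxed molecules of the two sides at ωB97M-V/def2-TZVP//B3LYP-D3(BJ)/def2-SVP in the gas phase that comes to 0.8 kcal/mol. The blind forecast of 3.0 kcal/mol for the reaction energy in electronic energy between the separate, relaxed molecules of the two sides at ωB97M-V/def2-TZVP//B3LYP-D3(BJ)/def2-SVP in the gas phase was 2.2 kcal/mol too high.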